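Drawn with its reacting atoms labelled, the step is `Clc1cccc([C:4]2=[CH:5][C@@H:3]3O[C@H:1]2[CH:8]=[CH:6]3)c1>>Clc1cccc([C:4]#[CH:5])c1.o1[cH:3][cH:6][cH:8][cH:1]1`. As drawn, from left to right, this step is a retro-Diels-Alder loss of an alkyne from a 7-oxanorbornadiene to a furan. No bond has to be made between atoms that are apart in the reactant `Clc1cccc([C:4]2=[CH:5][C@H:3]3[CH:6]=[CH:8][C@@H:1]2O3)c1`; two bonds have to be broken, C3-C5 and C1-C4. Both are single bonds that run from a bridgehead carbon into the same two-carbon bridge. The bridgeheads of the bicyclic skeleton are C1 and C3, each bearing one hydrogen, and three bridges join them. One bridge is a lone oxygen atom, one is the pair C4 and C5, joined by a double bond, and one is the pair C6 and C8, also joined by a double bond. C1 is bonded to C4 and C8, and C3 to C5 and C6. Counted through the carbons alone, C1, C4, C5, C3, C6 and C8 make a six-membered ring; the oxygen spans it from C3 to C1 and divides it into two five-membered rings, one holding C4 and C5, the other C6 and C8. C5, C6 and C8 each bear one hydrogen. C4 bears the one substituent of the skeleton, a benzene ring with a chlorine meta to the point of attachment. The bond C1-C4 thus links a bridgehead to the carbon with the aryl group, and C3-C5 links the other bridgehead to a carbon with hydrogen. In the alkyne `[CH:5]#[C:4]c1cccc(Cl)c1`, C4-C5 rises to a triple bond; C4 keeps the aryl group and C5 its hydrogen. In the furan `[cH:8]1[cH:6][cH:3]o[cH:1]1`, C3-C6 and C8-C1 each rise to a double bond and C6-C8 drops to a single bond; the oxygen with C3, C6, C8 and C1 is now a five-membered ring on its own, each carbon bearing one hydrogen. Both barriers count from the reactant at its lowest located minimum, at B3LYP-D3(BJ)/def2-SVP in the gas phase, with geometries and harmonic frequencies of that level; in this class one molecule passes through the saddle point. Zero-point energy is what a molecule's vibrations keep at absolute zero; a barrier takes in its change from starting point to saddle point. A correction of -2.8 kcal/mol leads from 35.2 kcal/mol in electronic energy to 32.4 kcal/mol with zero-point energy. Four in five of 196 counted reactions of the class show a correction from -3.4 kcal/mol to -2.3 kcal/mol, median -2.9 kcal/mol. What to try on a further reaction of the class: take off 2.9 kcal/mol, allow a margin of 0.6 kcal/mol; at least four cases in five stayed inside that. What the median correction gives here, 32.3 kcal/mol, misses the computed 32.4 kcal/mol by 0.1 kcal/mol: inside the margin.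

How often such an estimate holds was counted on some computed cases of the class; for further cases it may hold less often.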